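Notes on this step, starting from the drawing: `CCC(=O)C1CC[C:7](=[O+:2][O-:6])[CH2:4]C1>>CCC(=O)[C@H]1CC[C:7]([O:2][OH:6])=[CH:4]C1`. C7 is a carbon of a six-membered ring and carries O2, and O2 carries O6 at the end of the chain. O2 has the formal plus charge and O6 the formal minus. C4 is the ring methylene next to C7, and it carries H4. The propanoyl group is bonded to the ring carbon opposite C7 and is drawn unchanged on the right.

Reading across: H4-O6 forms, H4-C4 breaks, C4-C7 rises to a double bond and C7-O2 drops to a single bond. The formal charges on O2 and O6 are gone on the right, and the former H4 now stands on O6. The step drawn here, read from left to right, is a 1,4-shift of a hydrogen from the syn alkyl group of a carbonyl oxide to its end oxygen.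

The saddle point and the minima on both sides were optimised at B3LYP-D3(BJ)/def2-SVP, gas phase. Each other level here is a single point on those geometries. So, open questions: how high is the barrier at the geometry's own level, what do the other levels give for this saddle point, and how far apart are the values?

Unless the sentence names something else, read every energy as electronic energy at B3LYP-D3(BJ)/def2-SVP in the gas phase and every barrier as measured from the reactant at its lowest located minimum. Moving H4 across to O6 takes a 15.8 kcal/mol barrier above the reactant at its lowest located minimum, in electronic energy at B3LYP-D3(BJ)/def2-SVP in the gas phase. Next in my notes, the calculation has a 14.8 kcal/mol barrier above the reactant at its lowest located minimum, in electronic energy at B3LYP/def2-SVP//B3LYP-D3(BJ)/def2-SVP in the gas phase. The remaining level brings a 16.6 kcal/mol barrier above the reactant at its lowest located minimum, in electronic energy at B3LYP-D3(BJ)/def2-TZVP//B3LYP-D3(BJ)/def2-SVP in the gas phase.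

Now the reaction energies, in the same order of levels. The step as drawn comes with a reaction energy of -18.1 kcal/mol between the reactant and the product, each at its lowest located minimum, in electronic energy at B3LYP-D3(BJ)/def2-SVP in the gas phase. Next stands a reaction energy of -19.3 kcal/mol between the reactant and the product, each at its lowest located minimum, in electronic energy at B3LYP/def2-SVP//B3LYP-D3(BJ)/def2-SVP in the gas phase. The remaining level brings a reaction energy of -17.8 kcal/mol between the reactant and the product, each at its lowest located minimum, in electronic energy at B3LYP-D3(BJ)/def2-TZVP//B3LYP-D3(BJ)/def2-SVP in the gas phase.

Last question, the distance of each level from the geometry's own. Going from B3LYP-D3(BJ)/def2-SVP to B3LYP/def2-SVP//B3LYP-D3(BJ)/def2-SVP, in electronic energy in the gas phase, moves the barrier, counted from the reactant at its lowest located minimum, by 1.0 kcal/mol: the two values count as about the same. Going from B3LYP-D3(BJ)/def2-SVP to B3LYP-D3(BJ)/def2-TZVP//B3LYP-D3(BJ)/def2-SVP, in electronic energy in the gas phase, moves the barrier, counted from the reactant at its lowest located minimum, by 0.8 kcal/mol: the two values count as about the same.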